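`c1ccc([N-:9][N+:2]#[CH:6])cc1.[CH2:4]=[O:7]`

A phenyl group sits on N9 in this reaction, and N9 carries the formal negative charge: `c1ccc([N-:9][N+:2]#[CH:6])cc1.[CH2:4]=[O:7]>>c1ccc([N:9]2[N:2]=[CH:6][O:7][CH2:4]2)cc1`. As drawn, from left to right, this step is a 1,3-dipolar cycloaddition of a nitrile imine to a carbonyl group. Next to N9 stands N2, with the formal positive charge, and a triple bond ties N2 to C6. C6 bears one hydrogen. The other molecule is formaldehyde, with two hydrogens on C4 and a double bond from C4 to O7. Two bonds form: C6-O7, from the oxygen of the carbonyl group to the hydrogen-bearing end of the triple bond, and N9-C4, from the phenyl-bearing nitrogen to the carbonyl carbon. O7-C4 drops to a single bond. C6-N2 is triple in the reactant and double in the product. At the saddle point the reacting atoms form a ring of five atoms. The product is a five-membered ring of N9, N2, C6, O7 and C4 in which the formal charges of the reactant are gone, and C6 sits between N2 and O7. As its zero a barrier has the separated molecules; every barrier here is an electronic energy at B3LYP-D3(BJ)/def2-SVP; every structure stays as optimised in the gas phase; a solvent model changes the energy alone. From the gas phase to a conductor-like polarizable continuum model of toluene this step's barrier goes from 2.3 kcal/mol to 3.2 kcal/mol, and the shift is +0.9 kcal/mol. Across the 54 steps counted in this class, the barrier shifts by a median of +1.6 kcal/mol, in eight of ten steps by +1.0 kcal/mol to +2.1 kcal/mol; this step, itself counted, lies below that span. When a further step of the class is taken up, to get the barrier in the conductor-like model of toluene, add 1.6 kcal/mol to the one in the gas phase, the margin being 0.6 kcal/mol (so far does the span reach from its median); the margin tells how well the one medium's barrier can stand in for the other's, nothing on the continuum model's accuracy. With this step's own numbers the rule reads 2.3 kcal/mol plus 1.6 kcal/mol, or 3.9 kcal/mol, beside 3.2 kcal/mol computed in the conductor-like model of toluene, and that leaves 0.7 kcal/mol, outside the margin; had nothing been added, 0.9 kcal/mol would lie between the two.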